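The bonds to be made and broken are in this drawing, `[C@@H]1(C[N:8](CC[C@@H]1N1CCN(CC1)c1ccccc1)CC)O.[CH2:1]([Br:9])C=C>>C=C[CH2:1][N@@+:8]1(CC)CC[C@H](N2CCN(c3ccccc3)CC2)[C@@H](O)C1.[Br-:9]`: N8-C1 forms and C1-Br9 breaks. What happens here is a displacement of halide from an alkyl halide by a tertiary amine. In the substrate, N8 is the ring nitrogen bonded to three carbons: the ethyl group and two ring carbons. The same ring bears a hydroxyl group and a second ring with two further nitrogens, one of them carrying a phenyl group. In the allyl bromide, C1 is the methylene carbon, bonded to Br9 and to the alkene. In the products, N8 bears four carbons and a positive formal charge, and Br9 is bromide.

A chemist asking for the barrier of this step faces three open questions. How high is it? How much does that figure shift with the kind of energy quoted? And from where is it counted?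

For the numbers, energies are gas-phase electronic energy, measured from the isolated molecules, except where stated. Behind energies and geometries stands a neural network potential named OrbMol v2. The calculation places the saddle point at a 19.8 kcal/mol barrier, in electronic energy, above the separated molecules. The barrier is that of one initial conformer.

Now for the kind of energy. Treating low modes after Grimme means giving each vibration an entropy between that of a harmonic oscillator and that of a free rotor, closer to the rotor the softer the vibration, while zero-point energy and enthalpy stay harmonic. On that footing, free energy (298 K, 1 atm, low modes treated after Grimme) in place of electronic energy lifts the barrier counted from the separated molecules by 14.9 kcal/mol. The computed figure is a 34.7 kcal/mol barrier, in free energy, above the separated molecules.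

Then there is the zero of the count. The substrate and the allyl bromide can be taken as two molecules apart, or as a pair lying in contact. Counting from the two partners' complex instead of the separate molecules adds 5.7 kcal/mol to the electronic barrier. The calculation yields a 25.5 kcal/mol barrier, in electronic energy, above the complex of both partners. Beside it stands a 27.6 kcal/mol barrier, in free energy, above the complex of the two partners. The potential was fitted to ωB97M-V in def2-TZVPD.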